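I start with what the forecaster had in hand. It saw the two drawn molecules, the product, the list of bonds that change, and the question. It saw no energy, no distance, no bond order. I put myself in the same seat and read the drawing.

The reaction is `CN(C)C(=O)[CH:6]=[N+:4]=[N-:1].C[C:9]#[C:2]Br>>CN(C)C(=O)[C@H:6]1[N:4]=[N:1][C:2](Br)=[C:9]1C`. To fix the names, partner A is `CN(C)C(=O)[CH:6]=[N+:4]=[N-:1]`, which bears N1, N4 and C6, and partner B is `C[C:9]#[C:2]Br`, which bears C2 and C9. In partner A the diazo carbon C6 carries the dimethylamide group and one hydrogen. N4 sits in the middle with the formal positive charge and N1 at the end with the formal negative charge. In partner B the triple bond joins C9, which bears the methyl group, and C2, which bears bromine. Two bonds form: C6-C9 closes and N1-C2 closes. The product is a ring of five atoms as drawn.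

Now the forecaster's chain of thought. The forecaster reasoned that the dimethylamide group pulls density from C6, so that this carbon would be a poor nucleophile. It thought the bromoalkyne only weakly activated, with bromine expected to pull and push at once and the methyl group expected to donate mildly. The forecaster concluded that neither partner would be polarised toward the other, so the barrier should come out on the high side for this family. It also reasoned that the s-trans arrangement would keep the amide from helping the dipole. For the geometry, the forecaster expected unequal bonds. The forecaster judged C6 to be the more nucleophilic end of the dipole, so the carbon-carbon contact should be the tighter one. The nitrogen-carbon contact toward the bromine-bearing carbon should stay longer. The forecaster pictured both contacts as stretched beyond their final lengths yet inside van der Waals contact, with the alkyne expected to be only partly bent. From this it inferred a central transition state.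

I turn to the optimised saddle point. The reacting atoms form a ring of five atoms, with the amide carbonyl group s-trans to the C6-N4 bond, and the path runs in one stage. I take the carbon-carbon contact and find a C6-C9 distance of 2.35 Å at the transition state. The forecast of 2.25 Å for C6-C9 is 0.10 Å shorter than the calculated value and counts as a hit. Next the contact at nitrogen, where the same structure has an N1-C2 distance of 2.23 Å. On this second distance, the forecast of 2.55 Å for N1-C2 is 0.32 Å longer than the calculated value. The guess that the carbon-carbon contact would be the tighter one does not hold: N1-C2 is the shorter contact. For scale I note a C6-C9 distance of 1.51 Å at the product end of the path and an N1-C2 distance of 1.42 Å.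

How far have the bonds come? I need a convention: charges are IAO charges and bond orders are Wiberg bond orders in the IAO basis, at B3LYP-D3(BJ)/def2-SVP. With that, the bond order of C6-C9 at the transition state, 0.26, and that of N1-C2, 0.27, are about the same. In terms of progress, C6-C9 has made 26% of its change in bond order at the transition state, and N1-C2 has made 24% of its change in bond order. The triple bond of partner B stands at a C9-C2 bond order of 2.46. I also note a synchronicity of 0.96 at the transition state. As to where the saddle point lies on the path, the blind forecast that the transition state would be central does not hold: this is an early transition state.

What moves between the partners? In the calculation, partner A has given up 0.09 e of charge at the transition state. The orbital energies are worth a glance too: the gap from the HOMO of partner B to the LUMO of partner A at B3LYP-D3(BJ)/def2-SVP, 5.0 eV, is smaller than the gap from the HOMO of partner A to the LUMO of partner B at B3LYP-D3(BJ)/def2-SVP, 6.8 eV.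

Now the height. The convention comes in here: unless something else is named, an energy here is a free energy (harmonic, 1 M) at B3LYP-D3(BJ)/def2-TZVP on geometries from B3LYP-D3(BJ)/def2-SVP in the gas phase, and a barrier is counted from the complex of the two partners. The product side lies at a reaction energy of -35.7 kcal/mol in free energy (harmonic, 1 M) between the minima at the two ends of the path at B3LYP-D3(BJ)/def2-TZVP//B3LYP-D3(BJ)/def2-SVP in the gas phase. I check two other functionals. One gives a 25.0 kcal/mol barrier in free energy (harmonic, 1 M) above the complex of the two partners at PBE0-D3(BJ)/def2-TZVP//B3LYP-D3(BJ)/def2-SVP in the gas phase. Another gives a 27.8 kcal/mol barrier in free energy (harmonic, 1 M) above the complex of the two partners at ωB97M-V/def2-TZVP//B3LYP-D3(BJ)/def2-SVP in the gas phase. The value I commit to is a 26.2 kcal/mol barrier in free energy (harmonic, 1 M) above the complex of the two partners at B3LYP-D3(BJ)/def2-TZVP//B3LYP-D3(BJ)/def2-SVP in the gas phase. The blind forecast of 26.0 kcal/mol for the barrier in free energy (harmonic, 1 M) above the complex of the two partners at B3LYP-D3(BJ)/def2-TZVP//B3LYP-D3(BJ)/def2-SVP in the gas phase lies 0.2 kcal/mol under the calculated value and counts as a hit. For steps of this kind the more reliable ωB97M-V/def2-TZVP puts the reaction energy about 8 kcal/mol lower than B3LYP-D3(BJ)/def2-TZVP does, which would make it about -44 kcal/mol in free energy for this step.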